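The bonds to be made and broken are read from the reaction as drawn: `FC(F)(F)c1ccc([C@H:4]([CH3:2])[O:1][CH:9]=[O:3])cc1>>FC(F)(F)c1ccc([CH:4]=[CH2:2])cc1.[O:1]=[CH:9][OH:3]`. As drawn, from left to right, this step is an ester pyrolysis (syn elimination of an acid from a carboxylic or carbonic ester).

One new bond appears, H2-O3, and two are lost, H2-C2 and C4-O1. The other three changes are changes of bond order in the same step: C2-C4 rises to a double bond, O1-C9 rises to a double bond, and C9-O3 drops to a single bond. The reactant is one molecule, the formate ester of a secondary benzylic alcohol. C4 is its stereocentre as drawn and carries four different groups: a hydrogen, the methyl carbon C2, the ester oxygen O1 and a benzene ring. That ring has six carbons and holds a trifluoromethyl group para to C4; none of its atoms belongs to the labelled set. C2 bears three hydrogens, and H2 is the one that leaves it. O1 links C4 to the formyl carbon C9, which bears one hydrogen of its own and the carbonyl oxygen O3. H2 passes from C2 to O3, and at the saddle point the reacting atoms H2, C2, C4, O1, C9 and O3 form a ring of six atoms. The step gives two molecules: a styrene with the trifluoromethyl group para to its vinyl group, which ends in C2 with two hydrogens, and formic acid, in which the former ester oxygen O1 is the carbonyl oxygen and O3 carries the former H2.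

Barriers from the reactant at its lowest located minimum, in electronic energy, in the gas phase, on geometries optimised at B3LYP-D3(BJ)/def2-SVP. -0.4 kcal/mol: by so much this step's barrier moves from B3LYP/def2-SVP, 44.4 kcal/mol, to B3LYP-D3(BJ)/def2-SVP, 44.0 kcal/mol. Its class, 151 steps computed alike, has a median of -0.2 kcal/mol for that change, with eight of ten from -1.1 kcal/mol to +0.7 kcal/mol: this step lies inside that span. Between B3LYP/def2-SVP and B3LYP-D3(BJ)/def2-SVP the class's median move is small, -0.2 kcal/mol: on a next step of this class computed alike it is the allowance that counts: 0.9 kcal/mol around the barrier at B3LYP/def2-SVP with the median added, as in eight of ten or more of these steps. For this step the sum is 44.2 kcal/mol and the barrier at B3LYP-D3(BJ)/def2-SVP 44.0 kcal/mol: 0.2 kcal/mol apart, within the allowance; with nothing added the two barriers lie 0.4 kcal/mol apart; this step is one of the 151 steps counted.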